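`CC[C@@H:3](Cc1ccccc1)[C:9](=O)[CH:8]=[N+:4]=[N-:2]`

C3-C8 forms, C3-C9 breaks and C8-N4 breaks in this step: `CC[C@@H:3](Cc1ccccc1)[C:9](=O)[CH:8]=[N+:4]=[N-:2]>>CC[C@@H:3](Cc1ccccc1)[CH:8]=[C:9]=O.[N:4]#[N:2]`. As drawn, from left to right, this step is a Wolff rearrangement. That gives me three bonds to keep track of, one made and two broken, and two further bonds that change their order without being made or broken.

The starting material is a diazo ketone, `CC[C@@H:3](Cc1ccccc1)[C:9](=O)[CH:8]=[N+:4]=[N-:2]`. I read it along its chain. C3 carries one hydrogen, an ethyl group and a benzyl group, and it is a stereocentre. The phenyl ring of the benzyl group stands one carbon away from C3. The fourth bond of C3 goes to C9, the carbonyl carbon of the ketone. C9 is bonded to C8, and C8 carries one hydrogen and the diazo group. N4 is the nitrogen on C8, with a formal plus charge, and N2 is the terminal nitrogen, with a formal minus charge. C8 carries no alkyl or aryl group of its own.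

Two molecules come out of this one: `CC[C@H](C=C=O)Cc1ccccc1`, a ketene, and `N#N`, dinitrogen. Every atom in them comes from the starting material, and nothing is added from outside.

The carbon skeleton is the part worth drawing out. In the diazo ketone, the three carbons run C3, C9, C8, with the carbonyl carbon in the middle. In the ketene they run C3, C8, C9, with C8 in the middle. C3 moves over from C9 to C8 and brings its hydrogen, its ethyl group and its benzyl group along. C8 trades its nitrogen for C3 and keeps its own hydrogen. C9 keeps its oxygen and ends up bonded only to that oxygen and to C8, and C9-C8 rises to a double bond. N4-N2, drawn as a double bond in the diazo group, is a triple bond in dinitrogen, and the formal charges on N4 and N2 are gone.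

A bond's progress is the share made of its change in Wiberg bond order from end to end of the path; the energies, electronic, in the gas phase, at B3LYP-D3(BJ)/def2-SVP, count from the minimum at the reactant end of the path. The barrier comes to 47.5 kcal/mol, the reaction energy to -25.8 kcal/mol. The saddle point has C3-C8 at 2.29 Å (bond order 0.19), C3-C9 at 1.67 Å (bond order 0.71) and C8-N4 at 2.16 Å (bond order 0.22). 43%: so far, on the mean, the three forming and breaking bonds have come at the saddle point; over 90 steps of the class, computed alike, the median is 40%, and the middle eight tenths run from 39% to 41%: this step lies over the upper end of that span. Up to a reaction energy of -23.2 kcal/mol, their median, these steps make up the more downhill half, with saddle points at a median of 40%; the other half at 40%: within a point of each other: in this class the two halves do not part; this step is of the more downhill half. Beside two other classes computed alike, from the most downhill on, each with its median reaction energy and the median of how far the bonds have come at its saddle points: a 1,3-dipolar cycloaddition of a diazo compound to an alkyne, 233 steps: -44.0 kcal/mol, 27%; this step's class, 90 steps: -23.2 kcal/mol, 40%; a Diels-Alder reaction of an azine with an alkene, 210 steps: -7.0 kcal/mol, 42%. A next step of this step's class has one point to allow for around the class's median: eight of ten or more of its steps keep within that. With the geometries unchanged, a better level, ωB97M-V/def2-TZVP, gives this step a barrier of 39.1 kcal/mol and a reaction energy of -35.5 kcal/mol. At ωB97M-V/def2-TZVP the median reaction energy for this step's class would be about -33 kcal/mol in place of -23.2 kcal/mol. At ωB97M-V/def2-TZVP the median reaction energy for the Diels-Alder reaction of an azine with an alkene would be about -13 kcal/mol in place of -7.0 kcal/mol.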